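Which bonds have to be made and broken in `C=C[N:6]=[N+:7]=[N-:4].c1coc(C[C:5]#[CH:8])n1>>C=C[n:6]1[n:7][n:4][cH:8][c:5]1Cc1ncco1`? The step drawn here, read from left to right, is a 1,3-dipolar cycloaddition of an azide to an alkyne. You have to make two bonds, N6-C5 and N4-C8, and the drawing breaks none. What are the two molecules? On the left stands the vinyl azide `C=C[N:6]=[N+:7]=[N-:4]`, with a chain of three nitrogens: N6 carries the vinyl group, N7 in the middle has the positive formal charge, and N4 at the other end has the negative one. Beside it stands the alkyne `[CH:8]#[C:5]Cc1ncco1`, whose triple bond runs between C5 and C8. What sits at those two carbons? C8 is the terminal carbon and carries a hydrogen. C5 carries a methylene group, and that methylene joins the carbon of the oxazole ring lying between its oxygen and its nitrogen. Now pair the ends. The substituted nitrogen N6 bonds to the substituted carbon C5, and the unsubstituted nitrogen N4 bonds to the hydrogen-bearing carbon C8. The product `C=C[n:6]1[n:7][n:4][cH:8][c:5]1Cc1ncco1` is a triazole with N6, N7, N4, C8 and C5 in its ring, and the vinyl group and the methylene group stand on neighbouring ring atoms.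

Every structure stays as optimised in the gas phase; a solvent model changes the energy alone; barriers are told in electronic energy, at B3LYP-D3(BJ)/def2-SVP; each barrier stands above the separated molecules. From the gas phase to a conductor-like polarizable continuum model of acetonitrile this step's barrier goes from 10.9 kcal/mol to 13.4 kcal/mol; the shift with the change of medium is +2.5 kcal/mol. Among the steps counted for the class, 486 in all, the same change of medium shifts the barrier by +2.0 kcal/mol in the median, and by +1.0 kcal/mol to +3.1 kcal/mol in eight of ten; this step, itself counted, lies within that span. Should a further step of the class come up, add 2.0 kcal/mol to its barrier in the gas phase to estimate the one in the conductor-like model of acetonitrile, the margin being 1.1 kcal/mol, the farthest that the span runs from its median; the margin is on the shift alone, not on how true the continuum model is; at 1.1 kcal/mol the margin is over half of the median's 2.0 kcal/mol: the rule says which way the barrier shifts rather than how far. Worked through for this step, 10.9 kcal/mol plus 2.0 kcal/mol equals 12.9 kcal/mol; the barrier computed in the conductor-like model of acetonitrile is 13.4 kcal/mol, so that 0.5 kcal/mol lies between the two, inside the margin; had nothing been added, 2.5 kcal/mol would lie between the two. On the same geometries the more reliable ωB97M-V/def2-TZVP gives this step a gas-phase barrier of 18.1 kcal/mol.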